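I start with what sits on the atoms that have to react. The ring compound `C[C:2]1=[N+:5]([O-:7])CCC1` has a methyl group on C2. Next to C2 stands N5, with the positive charge, and N5 carries O7, with the negative charge. The rest of that ring of five atoms is three methylene groups. The other reactant, `CO[C:8](C)=[CH2:6]`, has two groups on C8, a methyl and a methoxy, and its other alkene carbon, C6, is a methylene end. So the two substituted ends are C2 and C8, and the open ends are O7 and C6.

The product as drawn is `CO[C@:8]1(C)[C@:2]2(C)CCC[N:5]2[O:7][CH2:6]1`. It pairs those ends up: C2 is bonded to C8, and O7 is bonded to C6. Two bonds are new: C2-C8 forms and O7-C6 forms. C2-N5 drops to a single bond, and C8-C6 drops to a single bond. A second ring of five atoms closes through C2, N5, O7, C6 and C8, and it shares the atoms C2 and N5 with the old ring. The methyl groups stay on C2 and C8, which are now neighbours, and the methoxy group stays on C8.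

As drawn, from left to right, this step is a 1,3-dipolar cycloaddition of a nitrone to an alkene.

With the drawing read, I turn to the calculation. The level is B3LYP-D3(BJ)/def2-SVP in the gas phase, the energies are given in electronic energy and a barrier is counted from the complex of the two partners, unless something else is named. The bond orders are of Wiberg's kind, in the IAO basis and the charges are IAO charges.

The atoms to watch are C2 and C8, and O7 and C6: 3% of the way along the stretch of the path in which the bonds change, the electronic energy at B3LYP-D3(BJ)/def2-SVP in the gas phase lies 9.3 kcal/mol above the complex of the two partners; C2-C8 measures 2.73 Å (bond order 0.05), O7-C6 measures 2.47 Å (0.07).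

Where does the transition state lie? The transition state is reached at 52% of the stretch of the path in which the bonds change. How far along is that by the bonds themselves? Early or late is judged here by the bond orders: on average the two forming bonds have come 43% of their way at the transition state (early under 40%, late over 60%), which makes it central; the place on the way, in per cent of the stretch, is a second measure. How high is that point? The calculation puts the climb at a barrier of 23.5 kcal/mol above the complex of the two partners, in electronic energy at B3LYP-D3(BJ)/def2-SVP in the gas phase. Beside it stands a barrier of 26.1 kcal/mol above the complex of the two partners, in electronic energy at ωB97M-V/def2-TZVP//B3LYP-D3(BJ)/def2-SVP in the gas phase.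

Do C2-C8 and O7-C6 change one after the other, or as a pair? Along the path O7-C6 and C2-C8 change together. Which of the two has come further at the transition state? At the transition state, O7-C6 and C2-C8 are about equally far along. Along the path the bonds change in one stage.

A second look at C2 with C8 and O7 with C6: 51% of the way along the stretch of the path in which the bonds change, the electronic energy at B3LYP-D3(BJ)/def2-SVP in the gas phase lies 23.3 kcal/mol above the complex of the two partners; C2-C8 measures 2.20 Å (bond order 0.38), O7-C6 measures 2.01 Å (0.41).

The point at 51% of that stretch is not the path's end: its energy stands 32.7 kcal/mol above the minimum at the product end of the path. The whole path comes to a -9.4 kcal/mol reaction energy between the minima at the two ends of the path, in electronic energy at B3LYP-D3(BJ)/def2-SVP in the gas phase.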